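`C/[CH:2]=[C:5](/O)[CH:9]=[C:8]=O`

Student: If a paper quotes one barrier for this ring closure, how high is it at the other levels?

Tutor: Look at the ring of atoms in which the bonds change. At the saddle point the reacting atoms C2, C5, C9 and C8 form a ring of four atoms. The starting material is `C/[CH:2]=[C:5](/O)[CH:9]=[C:8]=O`. Read along its chain: C2 carries a methyl group and is doubly bonded to C5, C5 bears the hydroxyl group and is singly bonded to C9, and C9 is doubly bonded to C8, the carbon whose other double bond goes to oxygen. The product is `C[C@H:2]1[C:8](=O)[CH:9]=[C:5]1O`. C2 and C8 stand at the two ends of the four-carbon chain, and a bond between them makes the chain a ring.

The bond C2-C8 forms. The bond C5-C2 drops to a single bond, C5-C9 rises to a double bond, and C9-C8 drops to a single bond. The oxygen on C8 stays doubly bonded, and the hydroxyl group stays on C5. Four bonds change in this one step.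

Now your question needs a convention. For everything below, the level is B3LYP-D3(BJ)/def2-SVP in the gas phase and the energies are given in electronic energy, unless something else is named; a barrier is counted from the minimum at the reactant end of the path. The saddle point and the minima on both sides were optimised at that level; each other level is a single point on those same structures. How high is the climb at the geometry's own level? The calculation gives a 21.8 kcal/mol barrier in electronic energy above the minimum at the reactant end of the path at B3LYP-D3(BJ)/def2-SVP in the gas phase. And where does the path end? The calculation gives a reaction energy in electronic energy between the minima at the two ends of the path at B3LYP-D3(BJ)/def2-SVP in the gas phase that comes to -4.5 kcal/mol.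

What happens when the same name is kept and its dispersion term is left off? The calculation gives a 22.1 kcal/mol barrier in electronic energy above the minimum at the reactant end of the path at B3LYP/def2-SVP//B3LYP-D3(BJ)/def2-SVP in the gas phase. Set against the starting level, in electronic energy in the gas phase, the change from B3LYP-D3(BJ)/def2-SVP to B3LYP/def2-SVP//B3LYP-D3(BJ)/def2-SVP moves the barrier, counted from the minimum at the reactant end of the path, by 0.3 kcal/mol, which counts as about the same. For the two ends of the path, the calculation gives a reaction energy in electronic energy between the minima at the two ends of the path at B3LYP/def2-SVP//B3LYP-D3(BJ)/def2-SVP in the gas phase that comes to -4.9 kcal/mol.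

The remaining level has a different name in both of its parts. How high is the climb there? The calculation gives a 25.1 kcal/mol barrier in electronic energy above the minimum at the reactant end of the path at M06-2X/def2-TZVP//B3LYP-D3(BJ)/def2-SVP in the gas phase. For the two ends, it gives a reaction energy in electronic energy between the minima at the two ends of the path at M06-2X/def2-TZVP//B3LYP-D3(BJ)/def2-SVP in the gas phase that comes to -3.4 kcal/mol. As for the shift you asked about, in electronic energy in the gas phase, the change from B3LYP-D3(BJ)/def2-SVP to M06-2X/def2-TZVP//B3LYP-D3(BJ)/def2-SVP raises the barrier, counted from the minimum at the reactant end of the path, by 3.3 kcal/mol.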